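The step runs as drawn: `C=[C:6](N)[CH:8]([OH:4])[C:2](C)=[O:3]>>C=[C:6](N)[C:2](C)([OH:3])[CH:8]=[O:4]`. The steps of one class all share one pattern of changing bonds between the same elements; in this step a carbon-carbon bond forms, a hydrogen-oxygen bond forms, a carbon-carbon bond breaks, a hydrogen-oxygen bond breaks, a carbon-oxygen single bond becomes a double bond and a carbon-oxygen double bond becomes a single bond; the members are steps that start from one molecule, taken from two public data sets and computed anew. The class takes in which changing bonds share an atom and leaves out all else in a structure; in size the members go up to 10 non-hydrogen atoms.

C2-C6 and O3-H4 have to be made; C8-C6 and O4-H4 have to be broken. The starting molecule is a hydroxy ketone on a chain of five carbons. C2 is the ketone carbon: it bears a methyl group and the double bond to O3, and it is joined to C8. C8 bears one hydrogen and the hydroxyl oxygen O4, whose hydrogen is H4, and it is also joined to C6. C6 carries an amino group and a methylene end held by a double bond. C6 starts on C8 and ends on C2, taking its amino group and methylene end with it, while H4 starts on O4 and ends on O3. C8-O4 rises to a double bond, and C2-O3 drops to a single bond. At the saddle point the reacting atoms form a ring of six atoms. The product is a hydroxy aldehyde: C8 is now the aldehyde carbon, and C2 now bears the methyl group, the hydroxyl oxygen O3, C6 and C8.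

Measured from the minimum at the reactant end of the path, the two barriers share one level, B3LYP-D3(BJ)/def2-SVP in the gas phase, which also gave geometries and harmonic frequencies; in this class one molecule passes through the saddle point. The energy that vibrations keep at absolute zero, the zero-point energy, differs between starting point and saddle point: that difference is added to the electronic barrier. This step has an electronic barrier of 45.1 kcal/mol; with zero-point energy it stands at 42.5 kcal/mol: a correction of -2.6 kcal/mol. 162 of this class's steps give a median correction of -3.3 kcal/mol; their middle four fifths span -4.6 kcal/mol to -2.2 kcal/mol; the step told here lies inside that range. For a further step of the class: its electronic barrier less 3.3 kcal/mol, margin 1.3 kcal/mol: enough in at least four of five counted steps. 45.1 kcal/mol less 3.3 kcal/mol leaves 41.8 kcal/mol; computed: 42.5 kcal/mol; the gap, 0.7 kcal/mol, lies inside the margin.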